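`C[S@:9](=[O:3])[CH2:6][CH2:7]C(=O)c1ccccc1`

Take H7-O3, H7-C7 and C6-S9, the bonds to be made and broken, and find them in the reaction as drawn: `C[S@:9](=[O:3])[CH2:6][CH2:7]C(=O)c1ccccc1>>C[S:9][OH:3].O=C(c1ccccc1)[CH:7]=[CH2:6]`.

The step drawn here, read from left to right, is a sulfoxide syn elimination.

What are you looking at on the left? One molecule, a chain with a sulfoxide at one end and a phenyl ketone at the other. S9 carries a methyl group, O3 and C6, and you see O3 drawn with a double bond to S9. The drawing also marks S9 as a stereocentre. C6 is a methylene carbon joined to S9 and C7. C7 is a second methylene carbon, holding H7 and the carbonyl carbon of the benzoyl group. What happens to H7? It leaves C7 and passes to O3: H7-O3 forms and H7-C7 breaks. In the same step C6-S9 breaks, and C7-C6 rises to a double bond. What comes out on the right? Two molecules. One is methanesulfenic acid, with the methyl group and O3 on S9, the former H7 on O3, and a single line between S9 and O3. The other is phenyl vinyl ketone, whose carbonyl carbon stands on C7, with C6 as the methylene end.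

The geometries are those optimised in the gas phase, and a solvent model enters by single-point energies on them; the level is B3LYP-D3(BJ)/def2-SVP throughout, and the kind of energy is electronic; barriers are heights above the reactant at its lowest located minimum. The barrier of this step is 15.5 kcal/mol in the gas phase, 17.5 kcal/mol in a conductor-like polarizable continuum model of acetonitrile, a shift of +2.0 kcal/mol with the change of medium. Among the steps counted for the class, 106 in all, the median of the shifts is +2.0 kcal/mol, and +0.8 kcal/mol to +3.0 kcal/mol is the span of eight in ten; this step belongs to those counted and lies within that span. With a further step of the class in view, the class's rule gives that step's barrier in the conductor-like model of acetonitrile as the one in the gas phase plus 2.0 kcal/mol; the margin that goes with the estimate is 1.2 kcal/mol (so far does the span reach from its median); the margin speaks of the shift alone and leaves open whether the continuum model is right; at 1.2 kcal/mol the margin is over half of the median's 2.0 kcal/mol: the rule says which way the barrier shifts rather than how far. For the step at hand, 15.5 kcal/mol plus 2.0 kcal/mol gives 17.5 kcal/mol, the very value computed in the conductor-like model of acetonitrile, to the tenth; the barrier in the gas phase, left as it is, lies 2.0 kcal/mol from the value computed in the conductor-like model of acetonitrile. Oxidised sulfur needs a larger basis than def2-SVP. On the same geometries the more reliable ωB97M-V/def2-TZVP gives this step a gas-phase barrier of 24.7 kcal/mol.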